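Notes to self, starting from `C/[C:6]([CH3:4])=[CH:7]/[CH:2]=[CH:1]\[CH:8]=[CH:11]\Cl>>C[C:6](=[CH2:4])/[CH:7]=[CH:2]\[CH:1]=[CH:8]/[CH2:11]Cl`. H4-C4 has to break and H4-C11 has to form. H4 starts on C4, a methyl carbon on C6, and ends on C11, the carbon that carries the chlorine. Between those two sites lies the chain C4, C6, C7, C2, C1, C8, C11, seven carbons from start to finish. As drawn, from left to right, this step is a [1,7]-sigmatropic hydrogen shift.

The carbon framework has to reorganise along that chain. C4-C6 rises to a double bond and C6-C7 drops to a single bond. C7-C2 rises to a double bond and C2-C1 drops to a single bond. C1-C8 rises to a double bond and C8-C11 drops to a single bond. The chlorine stays on C11, and the other methyl group stays on C6.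

Now the thing I keep having to remind myself of: one saddle point can be quoted as several barriers, all of them correct. How high is the climb from the reactant? How far does that figure move when the same geometries go to another level of theory? What happens to it in a continuum medium? And how do the two ends of the path compare?

Convention first: unless something else is named, an energy here is an electronic energy at ωB97M-V/def2-TZVP on geometries from B3LYP-D3(BJ)/def2-SVP in the gas phase, and a barrier is counted from the reactant at its lowest located minimum. The step needs a 31.3 kcal/mol barrier in electronic energy above the reactant at its lowest located minimum at ωB97M-V/def2-TZVP//B3LYP-D3(BJ)/def2-SVP in the gas phase.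

On to the level of theory, keeping the same structures. With the saddle point and the minima on both sides kept as optimised at B3LYP-D3(BJ)/def2-SVP, the barrier in electronic energy above the reactant at its lowest located minimum in the gas phase comes to 25.7 kcal/mol at B3LYP-D3(BJ)/def2-SVP, 29.3 kcal/mol at M06-2X/6-31G(d), 26.0 kcal/mol at PBE0-D3(BJ)/def2-TZVP, 29.5 kcal/mol at ωB97X-D/def2-TZVP and 31.3 kcal/mol at ωB97M-V/def2-TZVP.

Each of these can also be set against the level that produced the geometries. Taking them one at a time, going from B3LYP-D3(BJ)/def2-SVP to M06-2X/6-31G(d)//B3LYP-D3(BJ)/def2-SVP, in electronic energy in the gas phase, raises the barrier, counted from the reactant at its lowest located minimum, by 3.6 kcal/mol. Next, going from B3LYP-D3(BJ)/def2-SVP to PBE0-D3(BJ)/def2-TZVP//B3LYP-D3(BJ)/def2-SVP, in electronic energy in the gas phase, moves the barrier, counted from the reactant at its lowest located minimum, by 0.3 kcal/mol, which counts as about the same. The third comparison is this: going from B3LYP-D3(BJ)/def2-SVP to ωB97X-D/def2-TZVP//B3LYP-D3(BJ)/def2-SVP, in electronic energy in the gas phase, raises the barrier, counted from the reactant at its lowest located minimum, by 3.8 kcal/mol.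

One last round of shifts remains. Opening that round, going from the gas phase to a conductor-like polarizable continuum model of acetonitrile at B3LYP-D3(BJ)/def2-SVP, in electronic energy, moves the barrier, counted from the reactant at its lowest located minimum, by 0.6 kcal/mol, which counts as about the same. Beside it, going from the gas phase to the SMD (solvation model based on density) continuum model of acetonitrile at B3LYP-D3(BJ)/def2-SVP, in electronic energy, moves the barrier, counted from the reactant at its lowest located minimum, by 0.5 kcal/mol, which counts as about the same. Then, going from the gas phase to a conductor-like polarizable continuum model of toluene at B3LYP-D3(BJ)/def2-SVP, in electronic energy, moves the barrier, counted from the reactant at its lowest located minimum, by 0.3 kcal/mol, which counts as about the same. Closing the round, going from the gas phase to the SMD (solvation model based on density) continuum model of toluene at B3LYP-D3(BJ)/def2-SVP, in electronic energy, moves the barrier, counted from the reactant at its lowest located minimum, by 0.1 kcal/mol, which counts as about the same.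

That leaves where the step leads, from the methyl end of the chain to the new chlorine-bearing methylene end. The step has a 3.7 kcal/mol reaction energy in electronic energy between the minima at the two ends of the path at B3LYP-D3(BJ)/def2-SVP in the gas phase. It also has a 1.9 kcal/mol reaction energy in electronic energy between the minima at the two ends of the path at ωB97M-V/def2-TZVP//B3LYP-D3(BJ)/def2-SVP in the gas phase.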